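Let's begin at the reactant end of the path, with the ring still closed and every bond as drawn. Here is the reaction, and I want you to read it from left to right: `Fc1cc(F)cc([C@@H:1]2[CH2:7][CH:2]=[N:6]2)c1>>Fc1cc(F)cc(/[CH:1]=[N:6]/[CH:2]=[CH2:7])c1`. The reactant holds a four-membered ring made of three carbons and one nitrogen. Now go round it by label. C1 carries a hydrogen and the aryl ring with its two fluorines, and it is a stereocentre. It is bonded to C7, a methylene carbon, and to N6. C7 links on to C2, and C2 shares a double bond with N6. Now look at the right-hand side. There you have a chain: the aryl ring on C1, then N6, then C2, with C7 as a terminal methylene group.

As drawn, from left to right, this step is a four-electron ring opening of a 1-azetine.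

What has to change? Compare the two sides bond by bond. C7-C1 breaks. C7-C2 rises to a double bond. N6-C1 rises to a double bond. C2-N6 drops to a single bond. That makes four bonds to keep an eye on, and the aryl ring stands outside all of them.

So what is open? How high does the path climb, where on it does the transition state stand, and how does the product end compare with the reactant end? We will take these as they come. You need two conventions before we set off. Barriers are counted from the minimum at the reactant end of the path; unless something else is named they are given in electronic energy, in the gas phase, at B3LYP-D3(BJ)/def2-SVP. By bond order is meant the Wiberg bond order in the IAO basis, by charge the IAO charge.

Let's walk the path now, and the bond to watch is C7-C1, the one that breaks. 3% into the stretch of the path in which the bonds change, the electronic energy at B3LYP-D3(BJ)/def2-SVP in the gas phase stands at 10.7 kcal/mol above the minimum at the reactant end of the path; C7-C1 is 1.76 Å long (bond order 0.91).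

Where does the transition state lie? The transition state comes at 40% of the stretch of the path in which the bonds change. Judged by how far the bond changes have come, the transition state is central.

How high is it? The climb comes out in the calculation as a 26.6 kcal/mol barrier in electronic energy above the minimum at the reactant end of the path at B3LYP-D3(BJ)/def2-SVP in the gas phase. Right beside it stands a 30.7 kcal/mol barrier in electronic energy above the minimum at the reactant end of the path at ωB97M-V/def2-TZVP//B3LYP-D3(BJ)/def2-SVP in the gas phase.

In how many stages does the path run? The path runs in one stage. And C7-C1, at what place in the stretch has it gone through half of its change? C7-C1 reaches half of its change at 43% of the stretch of the path in which the bonds change.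

Go on past the transition state, and look at C7-C1 again. 94% into the stretch of the path in which the bonds change, the electronic energy at B3LYP-D3(BJ)/def2-SVP in the gas phase stands at 6.1 kcal/mol above the minimum at the reactant end of the path; C7-C1 is 2.51 Å long (bond order 0.12). The point at 94% of that stretch is not the path's end: its energy stands 18.7 kcal/mol above the minimum at the product end of the path. The step comes out at a -12.6 kcal/mol reaction energy in electronic energy between the minima at the two ends of the path at B3LYP-D3(BJ)/def2-SVP in the gas phase.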